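On seeing `C[C:7](=[O:6])[CH2:2][N:8]=O` set beside `[CH2:2]=[C:7](C)[O:6][N:8]=O`, the forecaster thought of a shift of the nitroso group from carbon to oxygen inside one molecule. The drawn structures carry that reading without any computation. In the reactant N8 is bonded to the methylene carbon C2, which is bonded to the carbonyl carbon C7, and C7 bears O6 and a methyl group. In the product N8 is bonded to O6. C2-N8 breaks, N8-O6 forms, C7-O6 drops to a single bond, and C2-C7 rises to a double bond. With labels the step reads `C[C:7](=[O:6])[CH2:2][N:8]=O>>C[C:7]([O:6][N:8]=O)=[CH2:2]`. The reacting atoms N8, C2, C7 and O6 form a ring of four atoms at the transition state.

The forecaster reasoned that a shift through so small a ring should be disfavoured when the migrating atom is carbon. It thought that the lone pair on N8 could engage O6 while the old link to C2 is released, so that the orbital mismatch would be avoided. The step was expected to be feasible but costly in energy, and the forecaster assumed that the methyl group on C7 would give only a mild stabilisation of the developing double bond. On the geometry, the forecaster argued that the nitrogen would have to swing across to reach O6, so that the breaking bond should stretch considerably from its normal single-bond length. The forming bond was expected to be still clearly longer than in the product. The forecaster judged that breaking the one bond and making the other would cost broadly the same, and it thought that the product should be neither much more nor much less stable than the reactant. The forecaster concluded that the transition state would lie about midway, with both partial bonds expected at nearly equal stretched lengths in a fairly symmetric ring.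

The calculation can now be taken item by item, beginning with the geometry. The new bond ends, in the optimised structures, with N8-O6 measuring 1.46 Å at the product end of the path, and the saddle point has N8-O6 measuring 1.97 Å at the transition state. For this distance, the forecast of 1.95 Å for N8-O6 came out 0.02 Å too short, which counts as a hit. The bond being given up starts with C2-N8 measuring 1.50 Å at the reactant end of the path, and the located saddle point shows C2-N8 measuring 2.39 Å at the transition state. The forecast of 2.05 Å for C2-N8 came out 0.34 Å too short.

Lengths alone do not say how much bonding remains, and for that question a convention is needed: the charges are IAO charges and the bond orders are of Wiberg's kind, in the IAO basis, at B3LYP-D3(BJ)/def2-SVP. The analysis assigns an N8-O6 bond order of 0.42 at the transition state and a C2-N8 bond order of 0.30. The two bonds of the backbone show a C2-C7 bond order of 1.43 and a C7-O6 bond order of 1.33. Expressed as progress, N8-O6 has covered 41% of the way to its product bond order, while C2-N8 has covered 72% of the way to its product bond order. At the transition state, N8-O6 is less advanced than C2-N8. As to the course of the path, the path runs in two stages through a single transition state, with no minimum between them. The charges give a further view of the migrating group and its two termini. On the nitrogen the analysis finds 0.09 e on N8 at the reactant end of the path and 0.25 e on N8 at the transition state. The carbon terminus carries -0.24 e on C2 at the reactant end of the path and -0.37 e on C2 at the transition state, and the oxygen terminus -0.36 e on O6 at the reactant end of the path and -0.44 e on O6 at the transition state. Where the saddle point stands along the change is the remaining question of shape, and here on average the two forming and breaking bonds stand at 57% of their change in bond order. Regarding that placement, the blind forecast that the transition state would be central holds: the saddle point is central.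

The energies remain, and their convention is stated once: barriers are counted from the minimum at the reactant end of the path; unless something else is named they are given in electronic energy, in the gas phase, at ωB97M-V/def2-TZVP//B3LYP-D3(BJ)/def2-SVP. The two minima are separated by a reaction energy of 14.5 kcal/mol in electronic energy between the minima at the two ends of the path at ωB97M-V/def2-TZVP//B3LYP-D3(BJ)/def2-SVP in the gas phase. At this level the product is less stable, relative to the reactant, than the forecaster expected. The climb to the four-atom ring comes out as a barrier of 36.5 kcal/mol in electronic energy above the minimum at the reactant end of the path at ωB97M-V/def2-TZVP//B3LYP-D3(BJ)/def2-SVP in the gas phase. On this last item, the blind forecast of 32.0 kcal/mol for the barrier in electronic energy above the minimum at the reactant end of the path at ωB97M-V/def2-TZVP//B3LYP-D3(BJ)/def2-SVP in the gas phase came out 4.5 kcal/mol too low.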